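Notes to self on what "the barrier" means for this cycloaddition. Start with the drawings. The dipole `C[C:8]#[N+:1][O-:9]` carries a methyl group on C8, with N1 between C8 and the terminal O9. The alkene `COC(=O)[C:6](OC(C)=O)=[CH2:5]` has a bare methylene end at C5, while C6 bears both a methyl ester group and an acetoxy group. C8-C6 forms and O9-C5 forms, which gives the ring of `COC(=O)[C@@:6]1(OC(C)=O)[C:8](C)=[N:1][O:9][CH2:5]1`; C6 ends up with four non-hydrogen neighbours. At the saddle point the reacting atoms make a ring of five atoms, and the carbonyl group of the methyl ester is s-trans to the alkene's reacting double bond.

The forecaster reasoned that the ester group should make the alkene a good partner for the carbon end of the dipole. It reasoned that the acetoxy group would partly oppose this by donating lone-pair density, and that its size at C6 would push the barrier up against a plain acrylate. A transition state of little distortion was expected, so the climb should stay small. For the reaction energy the forecaster argued that trading two pi bonds for two sigma bonds should release a lot of energy, and that the quaternary carbon and the lost conjugation of alkene and ester would trim the release.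

Convention before any number: what follows is electronic energy at ωB97M-V/def2-TZVP on geometries from B3LYP-D3(BJ)/def2-SVP in the gas phase wherever nothing else is named, with each barrier counted from the separated molecules. For the saddle point the calculation gives a barrier in electronic energy above the separated molecules at ωB97M-V/def2-TZVP//B3LYP-D3(BJ)/def2-SVP in the gas phase that comes to 11.8 kcal/mol. On the barrier, the blind forecast of 12.5 kcal/mol for the barrier in electronic energy above the separated molecules at ωB97M-V/def2-TZVP//B3LYP-D3(BJ)/def2-SVP in the gas phase was 0.7 kcal/mol too high, which counts as a hit. The overall step has a reaction energy in electronic energy between the separate, relaxed molecules of the two sides at ωB97M-V/def2-TZVP//B3LYP-D3(BJ)/def2-SVP in the gas phase that comes to -47.4 kcal/mol. The blind forecast of -44.0 kcal/mol for the reaction energy in electronic energy between the separate, relaxed molecules of the two sides at ωB97M-V/def2-TZVP//B3LYP-D3(BJ)/def2-SVP in the gas phase was 3.4 kcal/mol too high.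

Now the kinds of energy. Zero-point energy is the vibrational energy that a molecule keeps even in its lowest state, counted over all its modes. With it included I get a barrier in electronic energy with zero-point energy above the separated molecules at ωB97M-V/def2-TZVP//B3LYP-D3(BJ)/def2-SVP in the gas phase that comes to 12.6 kcal/mol. The enthalpy version is a barrier in enthalpy above the separated molecules at ωB97M-V/def2-TZVP//B3LYP-D3(BJ)/def2-SVP in the gas phase that comes to 12.0 kcal/mol. Next comes a barrier in free energy (harmonic, 1 atm) above the separated molecules at ωB97M-V/def2-TZVP//B3LYP-D3(BJ)/def2-SVP in the gas phase that comes to 24.4 kcal/mol. Treating the low modes differently leads to a barrier in free energy (low modes after Grimme, 1 atm) above the separated molecules at ωB97M-V/def2-TZVP//B3LYP-D3(BJ)/def2-SVP in the gas phase that comes to 25.1 kcal/mol. Changing the standard state of the harmonic number leaves a barrier in free energy (harmonic, 1 M) above the separated molecules at ωB97M-V/def2-TZVP//B3LYP-D3(BJ)/def2-SVP in the gas phase that comes to 22.5 kcal/mol.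

Then the starting point of the count. The two partners form a complex, and from there the same saddle point has a barrier in electronic energy above the complex of the two partners at ωB97M-V/def2-TZVP//B3LYP-D3(BJ)/def2-SVP in the gas phase that comes to 18.1 kcal/mol. In free energy from that zero the computed value is a barrier in free energy (harmonic, 1 M) above the complex of the two partners at ωB97M-V/def2-TZVP//B3LYP-D3(BJ)/def2-SVP in the gas phase that comes to 20.4 kcal/mol. At the geometry level, counted from the complex of the two partners the barrier in electronic energy at B3LYP-D3(BJ)/def2-SVP in the gas phase is 8.6 kcal/mol higher than counted from the separated molecules. The depth of the complex is no sharp number here: in a double-zeta basis close partners borrow each other's basis functions, and that lowers both the complex and the transition state by a few kcal/mol against the separated molecules.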